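`c1ccc(cc1)[C@H]1C[C@@H]1NC(=O)[C@@H]1[CH2:5][N:2]([CH2:1][C@H]1C(=O)[NH:3][C@@H]1[C@H](C1)c1ccccc1)[C:7]([c:8]1cccc[cH:4]1)=[O:6]`

A pyrrolidine ring forms the core of this molecule. Its nitrogen, N2, carries a benzoyl group, and the adjacent pair of ring carbons at the far side from N2 each carry a carboxamide. Each carboxamide nitrogen bears a cyclopropane ring, and each cyclopropane ring holds a phenyl ring on the neighbouring carbon. The labelled structure is `c1ccc(cc1)[C@H]1C[C@@H]1NC(=O)[C@@H]1[CH2:5][N:2]([CH2:1][C@H]1C(=O)[NH:3][C@@H]1[C@H](C1)c1ccccc1)[C:7]([c:8]1cccc[cH:4]1)=[O:6]`.

The moving part is C7-N2, the link between the benzoyl carbonyl carbon and the ring nitrogen. The step is a turn about the bond from carbon to nitrogen of a tertiary amide. On its carbon end, C7 holds O6 and C8, the first carbon of the benzoyl phenyl ring, with C4 beside C8 in that ring. On its nitrogen end, N2 holds the ring methylene carbons C1 and C5. The energies and structures were taken from OrbMol v2, which is a neural network potential. The ring neighbour of C1 bears the carboxamide whose nitrogen holds H3, and the ring neighbour of C5 bears the other carboxamide.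

The drawing leaves several matters open. Which ring methylene faces O6 at each end of the motion? Does the C7-N2 link stretch on the way, and how far does N2 fold? Does H3 stay near O6? Does the benzoyl phenyl ring keep its angle to the carbonyl? How much energy does the passage cost, and which end lies higher?

The side of O6 is held by C1 before the turn and by C5 after the turn. The dihedral angle O6-C7-N2-C5 goes from about 140° before the turn to 52° at the saddle and to about -10° after the turn. Before the turn the torsion O6-C7-N2-C1 is about 5°, at the saddle point -66°, after the turn about -145°. The axis and its nitrogen come next. Before the turn C7-N2 is 1.37 Å, at the transition state 1.43 Å, after the turn 1.37 Å. Before the turn the total of the bond angles around N2 is 347°, at the transition state about 330°, after the turn 347°. At the saddle point C1 and C5 straddle the carbonyl plane and lean toward O6. H3···O6 goes from 2.0 Å before the turn to 2.1 Å in the transition structure and to 3.6 Å after the turn. OrbMol v2 stands in for ωB97M-V with def2-TZVPD. Attention passes to the carbonyl side. C7-C8 turns as well on the way: before the turn the twist about C7-C8 (zero when flat) is about 35°, at the saddle point about 5°, after the turn about 40°. C7-C8 reads 1.48 Å at the transition state, against 1.49 Å before the turn and 1.50 Å after the turn. C7-O6 stands at 1.22 Å in the transition structure, against 1.23 Å before the turn and 1.22 Å after the turn. The energies end the account. Values are gas-phase electronic energy, measured from the starting minimum. The passage costs a 14.0 kcal/mol barrier. The barrier comes from a single initial conformer. Counted from the start, the final form is 4.6 kcal/mol higher, which leaves a return barrier of 9.4 kcal/mol. Only one of the two ways over the top was calculated.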